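To the forecaster, the step looked like an intramolecular shift of an amino group inside a small ring, and it expected such a shift to be costly. The structures themselves say what has to change. The reactant is `N[C:8](N)=[N:5][C@@H:7](O)[NH2:3]` and the product is `N[C:8](N)(/[N:5]=[CH:7]\O)[NH2:3]`. In the reactant the amino nitrogen N3 is bonded to C7, the carbon that also carries the hydroxyl group, and C7 is joined through N5 to C8, which bears two further amino groups. In the product N3 sits on C8. Between the two pictures C8-N3 forms and C7-N3 breaks. C8-N5 drops to a single bond, and C7-N5 rises to a double bond. The four reacting atoms C8, N5, C7 and N3 make up a four-membered ring at the saddle point.

The forecaster reasoned that the lone pair on N3 would be poorly aligned with C8 in so small a ring. It reasoned that the two amino groups stabilise C8 by delocalisation, and that attaching N3 would destroy this stabilisation. The forecaster thought that the new double bond at C7 would recover only part of what C8 gives up. It concluded that the product should lie above the reactant and that the transition state should be late. The breaking bond was expected to be long already, and the forming bond was expected to be fairly advanced. The forecaster argued that N3 could attack C8 while the old bond stretches, and that this would keep the barrier below that of a purely homolytic shift.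

The geometry of the saddle point comes before any energy. The calculation gives 1.65 Å for C8-N3 and 1.80 Å for C7-N3 at the transition state. A word on the quantities that describe the bonding: the charges are IAO charges and the bond orders are of Wiberg's kind, in the IAO basis, at B3LYP-D3(BJ)/def2-SVP on the data set's geometries. By that description the saddle point shows a bond order of 0.73 for C8-N3 at the transition state and a bond order of 0.58 for C7-N3. The two bonds of the ring that stay in place show a bond order of 1.06 for C8-N5 and a bond order of 1.35 for C7-N5. On how far each changing bond has come: C8-N3 has made 73% of its change in bond order, and C7-N3 has made 43% of its change in bond order. The mean of the two is also available: on average the two forming and breaking bonds stand at 58% of their change in bond order. The charges of the calculation are 0.44 e on C8, 0.32 e on C7 and -0.45 e on N3.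

The question of height needs a convention: energies are given in electronic energy at B3LYP-D3/TZVP in the gas phase, unless something else is named, and a barrier is counted from the reactant as the data set optimised it on its own. The energies are the RGD1 data set's own, at B3LYP-D3/TZVP; the set assigned the saddle point to this reaction with a trained classifier and reports no path followed from it at a DFT level; bond orders and charges are ours, at B3LYP-D3(BJ)/def2-SVP on the data set's geometries. For the forward step the calculation gives a 64.2 kcal/mol barrier in electronic energy at B3LYP-D3/TZVP in the gas phase (above the reactant as the data set optimised it on its own). Between the two sides it gives a reaction energy of 15.1 kcal/mol in electronic energy at B3LYP-D3/TZVP in the gas phase (between the molecules of the two sides, each as the data set optimised it on its own). For the back reaction it gives a 49.1 kcal/mol reverse barrier in electronic energy at B3LYP-D3/TZVP in the gas phase (above the product as the data set optimised it on its own).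

The verdicts go item by item. On the forming bond: the blind forecast of 1.85 Å for C8-N3 at the transition state came out 0.20 Å too long. On the breaking bond: the forecast of 2.05 Å for C7-N3 came out 0.25 Å too long. On the position of the saddle point: the blind forecast that the transition state would be late does not hold: this is a central transition state. On the height: the blind forecast of 43.0 kcal/mol for the barrier in electronic energy at B3LYP-D3/TZVP in the gas phase (above the reactant as the data set optimised it on its own) came out 21.2 kcal/mol too low.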